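What can be read off `C[C:5](=[CH2:8])[C:6](C)(O)[CH:7]=O` before any energy is asked for? C6 is a quaternary carbon that bears a methyl group, a hydroxyl group, the aldehyde carbon C7 and the alkene carbon C5. C5 carries a methyl group of its own and is doubly bonded to the terminal methylene C8. In `C/[C:5]([CH2:8][CH:7]=O)=[C:6](/C)O` the aldehyde group sits on C8. The drawn structures therefore demand this: C6-C7 breaks, C8-C7 forms, C8-C5 drops to a single bond, and C6-C5 rises to a double bond, which leaves the hydroxyl group on a doubly bonded carbon. The formyl group travels from one end of the three-carbon unit C6, C5, C8 to the other, and at the saddle point the reacting atoms C5, C6, C7 and C8 form a ring of four atoms.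

The saddle point and the minima on both sides of it were optimised at B3LYP-D3(BJ)/def2-SVP; every other level enters as a single point on those structures. A sceptic then has three things to ask. How high is the barrier at the level that found the geometries? What do the other levels give for the same saddle point? And by how much does each of them differ from the geometry's own level?

A number means nothing until its convention is fixed, and here barriers are counted from the minimum at the reactant end of the path; unless something else is named they are given in electronic energy, in the gas phase, at B3LYP-D3(BJ)/def2-SVP.

On the height of the barrier, level by level, with the saddle point and the minima on both sides kept as optimised at B3LYP-D3(BJ)/def2-SVP, the barrier in electronic energy above the minimum at the reactant end of the path in the gas phase comes to 54.2 kcal/mol at B3LYP-D3(BJ)/def2-SVP, 54.5 kcal/mol at B3LYP/def2-SVP, 56.2 kcal/mol at M06-2X/def2-TZVP and 57.9 kcal/mol at ωB97M-V/def2-TZVP.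

Where does the path end relative to its start? At the geometry's own level the enol product is reached with a reaction energy in electronic energy between the minima at the two ends of the path at B3LYP-D3(BJ)/def2-SVP in the gas phase that comes to -6.0 kcal/mol. Leaving out the correction term yields a reaction energy in electronic energy between the minima at the two ends of the path at B3LYP/def2-SVP//B3LYP-D3(BJ)/def2-SVP in the gas phase that comes to -6.8 kcal/mol. The next level in the series has a reaction energy in electronic energy between the minima at the two ends of the path at M06-2X/def2-TZVP//B3LYP-D3(BJ)/def2-SVP in the gas phase that comes to -4.7 kcal/mol. The remaining one returns a reaction energy in electronic energy between the minima at the two ends of the path at ωB97M-V/def2-TZVP//B3LYP-D3(BJ)/def2-SVP in the gas phase that comes to -4.2 kcal/mol.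

What remains is the size of each difference in the barrier, taken against the level of the geometries and in the same sequence. To begin, going from B3LYP-D3(BJ)/def2-SVP to B3LYP/def2-SVP//B3LYP-D3(BJ)/def2-SVP, in electronic energy in the gas phase, moves the barrier, counted from the minimum at the reactant end of the path, by 0.3 kcal/mol, which counts as about the same. Next, going from B3LYP-D3(BJ)/def2-SVP to M06-2X/def2-TZVP//B3LYP-D3(BJ)/def2-SVP, in electronic energy in the gas phase, raises the barrier, counted from the minimum at the reactant end of the path, by 1.9 kcal/mol. Finally, going from B3LYP-D3(BJ)/def2-SVP to ωB97M-V/def2-TZVP//B3LYP-D3(BJ)/def2-SVP, in electronic energy in the gas phase, raises the barrier, counted from the minimum at the reactant end of the path, by 3.6 kcal/mol.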